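Start with what sits where. In `CC(C)/[CH:5]=[S+:1]/[O-:7]`, C5 carries an isopropyl group and one hydrogen and is double-bonded to S1; O7 hangs on S1, with a formal plus drawn on S1 and a formal minus on O7. The three-atom unit C5, S1, O7 thus has a carbon end with a branched group on it and an oxygen end with nothing on it. In `COCC[C:9]#[CH:3]`, the triple bond runs between C3 and C9. C3 is the bare end, with its one hydrogen; C9 is the substituted end, bearing a two-carbon chain that stops in a methoxy group.

Two ends meet two ends, so there are two ways to match them, and each path is named for what the substituted alkyne carbon ends up bonded to.

One way, the substituted carbon at carbon path, joins C5 to C9 and O7 to C3: `CC(C)/[CH:5]=[S+:1]/[O-:7].COCC[C:9]#[CH:3]>>COCC[C:9]1=[CH:3][O:7][S:1][C@@H:5]1C(C)C`. The substituted carbon at carbon path: this sulfine has two forms, and this step starts from the one with the larger group on carbon across from the oxygen; its barrier and reaction energy count from that form alone. In this ring the isopropyl-bearing C5 and the chain-bearing C9 are neighbours, and C3, with its hydrogen, is bonded to O7.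

The other way, the substituted carbon at oxygen path, swaps the alkyne ends, joining C5 to C3 and O7 to C9: `CC(C)/[CH:5]=[S+:1]/[O-:7].COCC[C:9]#[CH:3]>>COCC[C:9]1=[CH:3][C@@H:5](C(C)C)[S:1][O:7]1`. The substituted carbon at oxygen path: this sulfine has two forms, and this step starts from the one with the larger group on carbon across from the oxygen; its barrier and reaction energy count from that form alone. Here the chain-bearing C9 is bonded to O7, and C3 stands between C9 and C5.

Common to both: two new bonds form, C3-C9 drops to a double bond, and C5-S1 drops to a single bond. On both paths the reacting atoms form a ring of five atoms at the transition state. What differs is which alkyne end goes where.

A note on terms for later. By bond order is meant the Wiberg bond order in the IAO basis, by charge the IAO charge, at B3LYP-D3(BJ)/def2-SVP.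

Open questions: how far have the new bonds come at each transition state? Which pairing has the lower barrier, and by how much? Do the charges on the reacting atoms differ between the two transition states?

Take the pairing of C5 with C9. C5-C9 stands at 33% of its change in bond order at the transition state of the substituted carbon at carbon path, and O7-C3 stands at 29% of its change in bond order. At the transition state of the substituted carbon at carbon path, C5-C9 and O7-C3 are about equally far along.

Now the pairing of C5 with C3. C5-C3 stands at 37% of its change in bond order at the transition state of the substituted carbon at oxygen path, and O7-C9 stands at 22% of its change in bond order. The transition state is early in both paths.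

Next, the heights of these two structures. Unless something else is named, an energy here is an electronic energy at ωB97M-V/def2-TZVP on geometries from B3LYP-D3(BJ)/def2-SVP in the gas phase and a barrier is counted from the separated molecules. Set side by side, from the substituted carbon at oxygen path to the substituted carbon at carbon path the barrier in electronic energy above the separated molecules at ωB97M-V/def2-TZVP//B3LYP-D3(BJ)/def2-SVP in the gas phase goes up by 3.1 kcal/mol, from 22.3 kcal/mol to 25.4 kcal/mol. The substituted carbon at oxygen path is favoured over the substituted carbon at carbon path, of the paths computed. A second pair of barriers belongs to the same structures: the barrier in electronic energy above the separated molecules at B3LYP-D3(BJ)/def2-SVP in the gas phase on the substituted carbon at oxygen path, 11.4 kcal/mol, is lower than that on the substituted carbon at carbon path, 14.1 kcal/mol. Now the two rings as products: the reaction energy in electronic energy between the separate, relaxed molecules of the two sides at ωB97M-V/def2-TZVP//B3LYP-D3(BJ)/def2-SVP in the gas phase on the substituted carbon at carbon path, -52.6 kcal/mol, is higher than that on the substituted carbon at oxygen path, -54.3 kcal/mol.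

Back to the transition states, for the charges. Start with the alkyne carbons, which carry -0.09 e on C9 at the transition state of the substituted carbon at carbon path and -0.14 e on C3. The same two carbons carry -0.26 e on C3 at the transition state of the substituted carbon at oxygen path and 0.05 e on C9. Turning to the atoms of the sulfine, the charge on C5 at the transition state of the substituted carbon at oxygen path, -0.26 e, and that at the transition state of the substituted carbon at carbon path, -0.27 e, are about the same. The charge on O7 at the transition state of the substituted carbon at carbon path, -0.69 e, is more positive than that at the transition state of the substituted carbon at oxygen path, -0.74 e.

Does the charge on O7 at the transition state go along with the barrier here?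

In this pair the lower barrier in electronic energy above the separated molecules at ωB97M-V/def2-TZVP//B3LYP-D3(BJ)/def2-SVP in the gas phase goes with the more negative charge on O7 at the transition state.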